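`CC(=O)/[CH:4]=[CH:9]/[CH2:6][SiH:7](C)C>>CC(=O)[C@@H:4]([CH:9]=[CH2:6])[SiH:7](C)C`

`CC(C)C/[CH:4]=[CH:9]/[CH2:6][SiH:7](C)C>>CC(C)C[C@H:4]([CH:9]=[CH2:6])[SiH:7](C)C`

As drawn, from left to right, either reaction is a 1,3-silyl shift of an allylsilane.

Same in both: an allyl chain of three carbons, with the double bond between C4 and C9 and the methylene carbon C6 attached to C9. Si7 sits on C6 and carries one hydrogen and two methyl groups. In the acetyl member and the isobutyl member alike, the Si7-C4 bond forms and the Si7-C6 bond breaks, which moves silicon to the other end of the chain. In the same step, C9-C4 drops to a single bond and C6-C9 rises to a double bond. The one change between the members is the group on C4, directly on an atom that gains a bond. In the acetyl member, that group is a carbonyl carbon attached to C4, bearing an oxygen and a methyl group. In the isobutyl member, it is a methylene attached to C4, which in turn bears a carbon with two methyl groups. Each product has a terminal vinyl unit, made up of C9 and C6, on C4. C4 then carries four different substituents: hydrogen, Si7, C9 and the member's group. Silicon keeps its hydrogen and both methyl groups.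

A barrier means, for both members, the height above the reactant at its lowest located minimum; one set of geometries, from B3LYP-D3(BJ)/def2-SVP, serves both kinds of energy, and the harmonic frequencies come from there too; no lower barrier is named where the two lie within 1.0 kcal/mol; every barrier below is computed at B3LYP-D3(BJ)/def2-SVP in the gas phase; the free energies are for 298.15 K, each molecule taken as an ideal gas at 1 atm.

For the acetyl member the barrier in electronic energy is 42.9 kcal/mol, for the isobutyl member it is 51.3 kcal/mol, a gap of 8.4 kcal/mol with the acetyl member as the lower.

In free energy one finds a barrier of 43.0 kcal/mol for the acetyl member and of 51.3 kcal/mol for the isobutyl member; the gap is 8.3 kcal/mol, and the lower barrier is the acetyl member's.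

The acetyl member's barrier moves by +0.1 kcal/mol from electronic energy to free energy, the isobutyl member's by 0.0 kcal/mol; with its sign, as the isobutyl member's barrier less the acetyl member's, the gap reads +8.4 kcal/mol and then +8.3 kcal/mol: a move of 0.1 kcal/mol.

With 257 pairs of 198 reactions of this class counted, by size, the median move is 0.4 kcal/mol for a barrier and 0.3 kcal/mol for a gap, and eight gaps of ten move by 0.6 kcal/mol or less; 166 of the pairs have a gap that is called in electronic energy: in free energy the order is kept in 153 of these, turned round in none and too close to call in 13; this pair is among those counted.

Should a further pair of this class come up, what the gap is in electronic energy serves as the estimate in free energy, and eight of ten stay within 0.6 kcal/mol of that; a barrier by itself moves by 0.4 kcal/mol in the median, more than a gap (0.3 kcal/mol) but less than twice as far; these numbers leave aside how near the harmonic treatment comes to the truth.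

This pair's own move of the gap, 0.1 kcal/mol, lies within the 0.6 kcal/mol that covers eight cases of ten; the acetyl member has the lower barrier in electronic energy and in free energy alike: the order holds.

How often such an estimate holds was counted on some computed cases of the class; for further cases it may hold less often.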